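`O=[C:3]=[C:7](Cl)Cl.COC(=O)C[C:4]#[C:1]C(F)(F)F`

Question: what does exchanging one group on C4 do to the barrier and the transition state of this ring closure?

The single change is that group on C4: (methoxycarbonyl)methyl in one member, (trimethylsilyl)methyl in the other. The (methoxycarbonyl)methyl member reacts as `O=[C:3]=[C:7](Cl)Cl.COC(=O)C[C:4]#[C:1]C(F)(F)F>>COC(=O)C[C:4]1=[C:1](C(F)(F)F)[C:7](Cl)(Cl)[C:3]1=O`. The (trimethylsilyl)methyl member carries `C[Si](C)(C)C[C:4]#[C:1]C(F)(F)F` in place of `COC(=O)C[C:4]#[C:1]C(F)(F)F`, and the partner `O=[C:3]=[C:7](Cl)Cl` is common to both. Reading the drawing, C3-C4 forms and C7-C1 forms, C7-C3 drops to a single bond and C4-C1 drops to a double bond. The product holds a four-membered ring. The varied group stands directly on a reacting atom: C4 gains a new bond, and the group reaches it through a methylene carbon.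

Two things are open. How high is the barrier in each member? And does the change show at C3-C4, the new bond on the carbon bearing the group, or at C7-C1, the new bond at the other end of the triple bond?

Unless something else is named, barriers are counted from the complex of the two partners and given in electronic energy, in the gas phase, at ωB97M-V/def2-TZVP//B3LYP-D3(BJ)/def2-SVP. On the barrier, going from the (trimethylsilyl)methyl member to the (methoxycarbonyl)methyl member raises the barrier in electronic energy above the complex of the two partners at ωB97M-V/def2-TZVP//B3LYP-D3(BJ)/def2-SVP in the gas phase by 3.9 kcal/mol, from 24.9 kcal/mol to 28.8 kcal/mol.

Now each transition state. The bond orders are of Wiberg's kind, in the IAO basis, at B3LYP-D3(BJ)/def2-SVP. Look at C3-C4, the bond at the site of the change. The optimised saddle points have 2.70 Å for C7-C1 and 1.74 Å for C3-C4 at the transition state of the (trimethylsilyl)methyl member, and 2.82 Å for C7-C1 and 1.74 Å for C3-C4 at the transition state of the (methoxycarbonyl)methyl member. The two members are about the same in the C3-C4 distance, the mean share of their change in bond order that the two forming bonds have made and the synchronicity, all at the transition state. Then comes C7-C1, at the other end of the triple bond: C7-C1 at the transition state of the (methoxycarbonyl)methyl member, 2.82 Å, is longer than that bond at the transition state of the (trimethylsilyl)methyl member, 2.70 Å.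

Which new bond has come further within each member? At the transition state of the (trimethylsilyl)methyl member, C3-C4 is further along than C7-C1, and C3-C4 is further along than C7-C1 at the transition state of the (methoxycarbonyl)methyl member. How far along the path does the saddle point sit? The transition state is early in both members.

Where does the step end? In the calculation, the reaction energy in electronic energy between the minima at the two ends of the path at ωB97M-V/def2-TZVP//B3LYP-D3(BJ)/def2-SVP in the gas phase for the (methoxycarbonyl)methyl member, -51.2 kcal/mol, is higher than that for the (trimethylsilyl)methyl member, -53.7 kcal/mol.

Does the C7-C1 distance at the transition state go along with the barrier here?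

In this pair the lower barrier in electronic energy above the complex of the two partners at ωB97M-V/def2-TZVP//B3LYP-D3(BJ)/def2-SVP in the gas phase goes with the shorter C7-C1 distance at the transition state.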